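Start with the bonds, and take none of them on trust: in `[N-:7]=[N+:3]=[O:8].O=[N+]([O-])[C:1]1=[CH:2]CCC1>>O=[N+]([O-])[C@@:1]12CCC[C@@H:2]1[O:8][N:3]=[N:7]2`, O8-C2 and N7-C1 form, while C2-C1 drops to a single bond and O8-N3 drops to a single bond as well.

The step drawn here, read from left to right, is a 1,3-dipolar cycloaddition of nitrous oxide to an alkene.

Check the drawing atom by atom. On the left, N7, N3 and O8 form a chain of three atoms, with the positive formal charge on N3 in the middle and the negative one on N7. The other partner, `O=[N+]([O-])[C:1]1=[CH:2]CCC1`, is a ring of five carbons. C1 bears the nitro group, and its neighbour C2 bears one hydrogen; the ring's double bond joins the two. On the right, O8 sits on C2 and N7 sits on C1, so the nitro group ends up on the carbon that holds N7. Count round the new ring: C1, C2, O8, N3 and N7, five atoms, sharing C2-C1 with the old ring. Both C1 and C2 are drawn with a fixed configuration on the right.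

A drawing carries no energy. Every number from here on needs its terms spelled out. For everything below, energies are given in electronic energy at B3LYP-D3(BJ)/def2-SVP in the gas phase and a barrier is counted from the complex of the two partners, unless something else is named, and the charges are IAO charges and the bond orders are of Wiberg's kind, in the IAO basis.

Where, then, does the transition state lie? The transition state is reached at 45% of the stretch of the path in which the bonds change. Judged by how far the bond changes have come, the transition state is early. The atoms to inspect are O8 and C2, and N7 and C1. Once 45% of the stretch of the path in which the bonds change lies behind, the electronic energy at B3LYP-D3(BJ)/def2-SVP in the gas phase has come to 26.7 kcal/mol above the complex of the two partners; O8-C2 measures 2.03 Å (bond order 0.36), N7-C1 measures 2.05 Å (0.39).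

And how high is that saddle point, really? The calculation arrives at a 26.7 kcal/mol barrier above the complex of the two partners, in electronic energy at B3LYP-D3(BJ)/def2-SVP in the gas phase. A second calculation gives a 30.0 kcal/mol barrier above the complex of the two partners, in electronic energy at ωB97M-V/def2-TZVP//B3LYP-D3(BJ)/def2-SVP in the gas phase.

Two new bonds, one saddle point: does N7-C1 change with O8-C2, or does one of them move alone? Along the path N7-C1 and O8-C2 change together.

And beyond the saddle point, what do O8-C2 and N7-C1 measure? Once 78% of the stretch of the path in which the bonds change lies behind, the electronic energy at B3LYP-D3(BJ)/def2-SVP in the gas phase has come to 14.3 kcal/mol above the complex of the two partners; O8-C2 measures 1.74 Å (bond order 0.69), N7-C1 measures 1.73 Å (0.76).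

Careful here: the point at 78% of that stretch is not the path's end: its energy stands 17.4 kcal/mol above the minimum at the product end of the path. In the calculation, the step carries a reaction energy that comes to -3.1 kcal/mol between the minima at the two ends of the path, in electronic energy at B3LYP-D3(BJ)/def2-SVP in the gas phase.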